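`O=[N+]([O-])c1ccc(C[C:4]#[CH:2])cc1.C[S:7][OH:6]`

The bonds to be made, C4-H6 and C2-S7, and the bond to be broken, O6-H6, carry labels on their heavy atoms in the reaction `O=[N+]([O-])c1ccc(C[C:4]#[CH:2])cc1.C[S:7][OH:6]>>C[S@@:7](/[CH:2]=[CH:4]/Cc1ccc([N+](=O)[O-])cc1)=[O:6]`. The step drawn here, read from left to right, is a syn addition of a sulfenic acid to an alkyne over five centres, giving the vinyl sulfoxide. The alkyne is a para-substituted benzene: one ring carbon bears a nitro group, and the ring carbon opposite it bears a methylene group, which links the ring to C4. C4 is the internal alkyne carbon, joined by a triple bond to C2, the terminal carbon, which carries one hydrogen. The sulfenic acid has three heavy atoms: the carbon of a methyl group on S7, then S7, then O6, with H6 on O6. H6 passes from O6 to C4, and S7 gains C2 as its partner, placing sulfur on the terminal alkyne carbon and the hydrogen on the internal one. C4-C2 is a triple bond in the alkyne and a double bond in the product. C2 there carries S7, C4 and its original hydrogen; C4 carries the former H6, C2 and the methylene group. Across that double bond, S7 and H6 stand on the same side, and S7 and the methylene group on opposite sides. In the product, S7 bears the methyl group, C2 and O6, and O6 is drawn with a double bond to sulfur and no hydrogen. The drawing gives S7 one defined configuration. The zero of every barrier is the separated molecules; every structure stays as optimised in the gas phase; a solvent model changes the energy alone; one level serves throughout, B3LYP-D3(BJ)/def2-SVP, and the energies are electronic. From the gas phase to a conductor-like polarizable continuum model of acetonitrile this step's barrier goes from 9.1 kcal/mol to 12.2 kcal/mol; that makes a shift of +3.1 kcal/mol. Among the steps counted for the class, 338 in all, the barrier shifts by a median of +3.0 kcal/mol, in eight of ten steps by +2.3 kcal/mol to +3.7 kcal/mol; this step belongs to those counted and lies within that span. Turning to a further step of this class, the estimate of the barrier in the conductor-like model of acetonitrile is the value in the gas phase plus 3.0 kcal/mol; the margin that goes with the estimate is 0.7 kcal/mol, the span's greatest distance from the median; the margin takes up the spread of the shift: how near a continuum model comes to a real solvent is another matter. Worked through for this step, 9.1 kcal/mol plus 3.0 kcal/mol equals 12.1 kcal/mol; the barrier computed in the conductor-like model of acetonitrile is 12.2 kcal/mol, and that leaves 0.1 kcal/mol, inside the margin; without the 3.0 kcal/mol of the rule the gap is 3.1 kcal/mol.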